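Notes to self on the ring closure of `[CH2:2]=[C:3](C)/[C:5](C)=[N:6]/N` to `C[C:3]1=[C:5](C)[N:6](N)[CH2:2]1`. Reading the drawn structures: the reacting chain runs C2, C3, C5, N6. C2 is a terminal methylene carbon. C3 carries a methyl group, C5 carries another methyl group, and N6 carries an amino group. In the reactant there is a double bond at each end of the chain and a single bond in the middle. In the product the chain has become a ring of four atoms.

The bond changes as drawn: C2-N6 forms. C3-C2 drops to a single bond. C5-C3 rises to a double bond. C5-N6 drops to a single bond. Labelled version for reference: `C[C:3](=[CH2:2])/[C:5](C)=[N:6]/N>>C[C:3]1=[C:5](C)[N:6](N)[CH2:2]1`.

What would one guess from the structures alone? The forecaster reasoned that a small ring made at the cost of a conjugated chain should lie above the open form in energy. It reasoned that the conjugation would have to be given up ahead of any payback from the new bond, so the climb should be costly. The forecaster thought the amino group on nitrogen might ease the closure somewhat, but it expected the basic cost to remain. With the product expected to lie above the reactant, the forecaster concluded that the transition state would be late. The forecaster pictured one pericyclic event with no intermediate, so the path should run in one stage.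

Conventions for my own later reading: what follows is electronic energy at B3LYP-D3(BJ)/def2-SVP in the gas phase wherever nothing else is named, with each barrier counted from the minimum at the reactant end of the path. Also, by bond order is meant the Wiberg bond order in the IAO basis.

Now along the path, watching the distance between the two chain ends. The calculation gives a point on the way up: at 26% of the stretch of the path in which the bonds change the electronic energy at B3LYP-D3(BJ)/def2-SVP in the gas phase is 30.0 kcal/mol above the minimum at the reactant end of the path, with C2-N6 at 2.30 Å (bond order 0.23). The thing to look for next is the top of the profile. According to the calculation, the transition state lies at 58% of the stretch of the path in which the bonds change. For the climb itself the calculation gives a 39.8 kcal/mol barrier in electronic energy above the minimum at the reactant end of the path at B3LYP-D3(BJ)/def2-SVP in the gas phase. A single-point check on the same geometries gives a 41.6 kcal/mol barrier in electronic energy above the minimum at the reactant end of the path at ωB97M-V/def2-TZVP//B3LYP-D3(BJ)/def2-SVP in the gas phase. On the height: the blind forecast of 37.0 kcal/mol for the barrier in electronic energy above the minimum at the reactant end of the path at B3LYP-D3(BJ)/def2-SVP in the gas phase came out 2.8 kcal/mol too low.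

How far along is the new bond at the top? As a marker, C2-N6 is half changed at 53% of the stretch of the path in which the bonds change. On the position: the blind forecast that the transition state would be late does not hold: judged by how far the bond changes have come, the transition state is central.

Past the top, the same contact is worth one further look on the product side, where the calculation finds that at 74% of the stretch of the path in which the bonds change the electronic energy at B3LYP-D3(BJ)/def2-SVP in the gas phase is 36.7 kcal/mol above the minimum at the reactant end of the path, with C2-N6 at 1.85 Å (bond order 0.74). On the shape of the path: the blind forecast that the path would run in one stage holds: the path runs in one stage.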